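`O=[S@:7]1[CH2:5][C:4](c2cccc(Cl)c2)=[CH:1][CH2:6][O:2]1>>O=[S:7]=[O:2].Clc1cccc([C:4](=[CH2:5])[CH:1]=[CH2:6])c1`

`O=[S@@:7]1[CH2:5][CH:4]=[CH:1][CH2:6][O:2]1>>O=[S:7]=[O:2].[CH2:5]=[CH:4][CH:1]=[CH2:6]`

As drawn, from left to right, either reaction is a retro-hetero-Diels-Alder loss of sulfur dioxide from a sultine to a diene.

The single change between the two structures stands on C4: the 3-chlorophenyl member carries a 3-chlorophenyl group there, and the hydrogen member carries a hydrogen atom. Each reactant is a sultine, a six-membered ring that runs from S7 through C5, C4, C1, C6 and O2 back to S7. S7 also bears an oxygen outside the ring, and a double bond joins C4 and C1. In both reactions two ring bonds break, C5-S7 and C6-O2, and the drawing shows no new bond between atoms that were apart. C5-C4 and C1-C6 each rise to a double bond, C4-C1 drops to a single bond, and O2-S7 rises to a double bond. The varied group therefore sits on a ring carbon that neither gains nor loses a bond outright. C4 stands next to C5, the carbon that parts from S7, and its own bonds to C5 and C1 change order. Both reactions release sulfur dioxide, which contains S7 and O2. The hydrogen member also gives butadiene, and the 3-chlorophenyl member gives the diene with that group on C4.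

Two barriers that lie 1.0 kcal/mol or less apart count as too close to call; the numbers compared are electronic energies in the gas phase; for either member a barrier is the height above the reactant at its lowest located minimum; one set of geometries, from B3LYP-D3(BJ)/def2-SVP, serves both levels.

For the 3-chlorophenyl member the barrier at B3LYP-D3(BJ)/def2-SVP is 19.0 kcal/mol, for the hydrogen member it is 21.5 kcal/mol; the 3-chlorophenyl member's is the lower by 2.5 kcal/mol.

The 3-chlorophenyl member comes to a barrier of 23.4 kcal/mol at ωB97M-V/def2-TZVP, the hydrogen member to one of 26.0 kcal/mol; the gap is 2.6 kcal/mol, and the lower barrier is the 3-chlorophenyl member's.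

Set against B3LYP-D3(BJ)/def2-SVP, ωB97M-V/def2-TZVP moves the 3-chlorophenyl member's barrier by +4.4 kcal/mol and the hydrogen member's by +4.5 kcal/mol; with its sign, as the hydrogen member's barrier less the 3-chlorophenyl member's, the gap reads +2.5 kcal/mol and then +2.6 kcal/mol: a move of 0.1 kcal/mol.

Taking the counted pairs of the class together, 240 pairs of 221 reactions, barriers move by 5.6 kcal/mol in the median, gaps by 0.4 kcal/mol, each taken without its sign; in eight of ten pairs the gap moves by 1.2 kcal/mol at most; the order that is called at B3LYP-D3(BJ)/def2-SVP, in 117 pairs, stands at ωB97M-V/def2-TZVP in 87, is turned round in 1 and is too close to call in 29; this pair is one of those counted.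

Should a further pair of this class come up, the gap at ωB97M-V/def2-TZVP is usually found within 1.2 kcal/mol of the gap at B3LYP-D3(BJ)/def2-SVP; against a gap's 0.4 kcal/mol, a barrier's own median move is 5.6 kcal/mol: twice as much or more; these numbers leave aside how near either level comes to the truth.

Here the gap moves by 0.1 kcal/mol, which is within the allowance of 1.2 kcal/mol; and the order stands: the lower barrier is the 3-chlorophenyl member's at B3LYP-D3(BJ)/def2-SVP and at ωB97M-V/def2-TZVP.

How often such an estimate holds was counted on some computed cases of the class; for further cases it may hold less often.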